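How does the step `C/[N+:1]([CH2-:7])=[CH:8]/[C:2](C)=O.CO[CH:5]=[CH2:3]>>CO[C@@H:5]1[C@@H:8]([C:2](C)=O)[N:1](C)[CH2:7][CH2:3]1` run along its path from the reactant end to the product end?

C8-C5 and C7-C3 are the two new bonds that have to be made, and C5-C3 and N1-C8 each drop to a single bond. No bond has to be broken outright. The reactant `C/[N+:1]([CH2-:7])=[CH:8]/[C:2](C)=O` holds a chain of three atoms, C7, N1 and C8. C7 is a methylene end with a formal negative charge. N1 carries a methyl group and a formal positive charge and is doubly bonded to C8. C8 carries a hydrogen and an acetyl group, whose carbonyl carbon is C2. The other reactant, `CO[CH:5]=[CH2:3]`, is an alkene of two carbons: C3 is its methylene end, and C5 carries a methoxy group and a hydrogen. C7 is joined to C3 and C8 to C5, so a ring closes through N1. The product `CO[C@H:5]1[CH2:3][CH2:7][N:1](C)[C@@H:8]1[C:2](C)=O` holds a five-membered ring with one nitrogen atom, and that nitrogen carries the methyl group. The acetyl group stands on the ring carbon next to nitrogen, the methoxy group on the neighbouring ring carbon, and both of these carbons are drawn with a defined configuration. N1 and C7 carry no formal charge in the product.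

The step drawn here, read from left to right, is a 1,3-dipolar cycloaddition of an azomethine ylide to an alkene.

The drawn structures leave several matters open. Where on the path does the transition state lie? How high does it stand? Do C7-C3 and C8-C5 change together, or one after the other? How many stages does the path have?

Two conventions come in here. The level is B3LYP-D3(BJ)/def2-SVP in the gas phase and the energies are given in electronic energy, unless something else is named; a barrier is counted from the complex of the two partners. By bond order is meant the Wiberg bond order in the IAO basis.

The atoms to watch along the path are the two carbon pairs that end up bonded, C7 with C3 and C8 with C5, each with its distance and its bond order. In the calculation, at 2% of the stretch of the path in which the bonds change the electronic energy at B3LYP-D3(BJ)/def2-SVP in the gas phase is 2.6 kcal/mol above the complex of the two partners, with C8-C5 at 2.89 Å (bond order 0.05), C7-C3 at 2.62 Å (0.09).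

The next thing to find is the top of the climb, a saddle point of endo shape, with the acetyl carbonyl group s-cis to the reacting double bond beside it. The transition state lies at 32% of the stretch of the path in which the bonds change, and judged by how far the bond changes have come, the transition state is early.

How high does that saddle point stand? The calculation arrives at a barrier in electronic energy above the complex of the two partners at B3LYP-D3(BJ)/def2-SVP in the gas phase that comes to 7.7 kcal/mol. Beside it stands a barrier in electronic energy above the complex of the two partners at ωB97M-V/def2-TZVP//B3LYP-D3(BJ)/def2-SVP in the gas phase that comes to 10.7 kcal/mol.

How do the two carbon pairs compare at that saddle point? At the transition state, C8-C5 is less advanced than C7-C3.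

Now to their sequence over the whole stretch. Along the path C7-C3 changes before C8-C5. In numbers, C7-C3 reaches half of its change at 37% of the stretch of the path in which the bonds change, and C8-C5 reaches half of its change at 63% of that stretch.

How many stages are there? The path has a single stage.

The same two carbon pairs are the thing to read again, at a place further along the stretch. There, at 77% of the stretch of the path in which the bonds change the electronic energy at B3LYP-D3(BJ)/def2-SVP in the gas phase is 14.4 kcal/mol below the complex of the two partners, with C8-C5 at 2.08 Å (bond order 0.62), C7-C3 at 1.58 Å (0.94). At 77% of that stretch the path is not yet at its end: the energy there lies 24.4 kcal/mol above the minimum at the product end of the path. The step has a reaction energy in electronic energy between the minima at the two ends of the path at B3LYP-D3(BJ)/def2-SVP in the gas phase that comes to -38.8 kcal/mol. B3LYP-D3(BJ)/def2-SVP puts this step's reaction energy too high: on the same geometries ωB97M-V/def2-TZVP gives -46.8 kcal/mol.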